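I start with the drawing: `[CH2:9]=[S+:3][O-:1].C[C:2]#[C:4]C(F)(F)F>>C[C:2]1=[C:4](C(F)(F)F)[CH2:9][S:3][O:1]1`. C4 carries the trifluoromethyl group. C2 carries a methyl group. C9 is a methylene end bonded to S3, and S3 is bonded to O1. As drawn, from left to right, this step is a 1,3-dipolar cycloaddition of a sulfine (a thiocarbonyl oxide) to an alkyne. C9-C4 forms. O1-C2 forms. C9-S3 drops to a single bond, and C2-C4 drops from a triple to a double bond. The product has a five-membered ring.

How hard should this be? The forecaster reasoned that the trifluoromethyl group would make the alkyne electron poor. It reasoned that the orbital gap to the sulfine would be small. The forecaster expected a moderate barrier because the sulfine would be a poor dipole. It expected a further cost, since the oxygen end would have to bend toward the alkyne and the alkyne would have to leave linearity. The forecaster reasoned that trading two pi bonds for two single bonds would be strongly favorable. It thought that the weak sulfur-oxygen single bond would give some of that back. The step should be clearly downhill.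

I fix the convention before any number: the level is ωB97M-V/def2-TZVP//B3LYP-D3(BJ)/def2-SVP in the gas phase and the energies are given in electronic energy, unless something else is named; a barrier is counted from the separated molecules. Now the barrier itself. The calculation gives a barrier of 17.6 kcal/mol in electronic energy above the separated molecules at ωB97M-V/def2-TZVP//B3LYP-D3(BJ)/def2-SVP in the gas phase. The blind forecast of 19.0 kcal/mol for the barrier in electronic energy above the separated molecules at ωB97M-V/def2-TZVP//B3LYP-D3(BJ)/def2-SVP in the gas phase was 1.4 kcal/mol too high, which counts as a hit.

I walk through the kinds of energy, one at a time. With the zero-point term I have a barrier of 18.8 kcal/mol in electronic energy with zero-point energy above the separated molecules at ωB97M-V/def2-TZVP//B3LYP-D3(BJ)/def2-SVP in the gas phase. The enthalpy of activation is the heat content of the saddle point minus that of the separated molecules, with zero-point and thermal energy included. For that kind I write down a barrier of 18.2 kcal/mol in enthalpy above the separated molecules at ωB97M-V/def2-TZVP//B3LYP-D3(BJ)/def2-SVP in the gas phase. Then comes free energy, where I find a barrier of 30.8 kcal/mol in free energy (harmonic, 1 atm) above the separated molecules at ωB97M-V/def2-TZVP//B3LYP-D3(BJ)/def2-SVP in the gas phase. I swap in the low-mode treatment and read a barrier of 31.2 kcal/mol in free energy (low modes after Grimme, 1 atm) above the separated molecules at ωB97M-V/def2-TZVP//B3LYP-D3(BJ)/def2-SVP in the gas phase. Now the standard state moves, and I land on a barrier of 28.9 kcal/mol in free energy (harmonic, 1 M) above the separated molecules at ωB97M-V/def2-TZVP//B3LYP-D3(BJ)/def2-SVP in the gas phase. Both changes at once leave a barrier of 29.3 kcal/mol in free energy (low modes after Grimme, 1 M) above the separated molecules at ωB97M-V/def2-TZVP//B3LYP-D3(BJ)/def2-SVP in the gas phase.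

Next I keep the geometries and swap the method. The barrier in electronic energy above the separated molecules in the gas phase, always with the saddle point and the minima on both sides as optimised at B3LYP-D3(BJ)/def2-SVP, comes to 7.9 kcal/mol at B3LYP-D3(BJ)/def2-SVP, 17.6 kcal/mol at M06-2X/def2-TZVP, 7.5 kcal/mol at PBE0-D3(BJ)/def2-SVP and 17.6 kcal/mol at ωB97M-V/def2-TZVP. In electronic energy in the gas phase, the change from B3LYP-D3(BJ)/def2-SVP to M06-2X/def2-TZVP//B3LYP-D3(BJ)/def2-SVP raises the barrier, counted from the separated molecules, by 9.7 kcal/mol. In electronic energy in the gas phase, the change from B3LYP-D3(BJ)/def2-SVP to PBE0-D3(BJ)/def2-SVP//B3LYP-D3(BJ)/def2-SVP moves the barrier, counted from the separated molecules, by 0.4 kcal/mol, which counts as about the same.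

Last, I ask where the step leads. The geometry's own method gives a reaction energy of -62.1 kcal/mol in electronic energy between the minima at the two ends of the path at B3LYP-D3(BJ)/def2-SVP in the gas phase. I then note a reaction energy of -52.3 kcal/mol in electronic energy between the minima at the two ends of the path at ωB97M-V/def2-TZVP//B3LYP-D3(BJ)/def2-SVP in the gas phase. I also have a reaction energy of -57.7 kcal/mol in electronic energy between the separate, relaxed molecules of the two sides at ωB97M-V/def2-TZVP//B3LYP-D3(BJ)/def2-SVP in the gas phase. The blind forecast of -32.0 kcal/mol for the reaction energy in electronic energy between the separate, relaxed molecules of the two sides at ωB97M-V/def2-TZVP//B3LYP-D3(BJ)/def2-SVP in the gas phase was 25.7 kcal/mol too high.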